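`CO[C:6]([CH:8]=[CH2:2])=[CH2:1].C1CC1[C:3](C1CC1)=[S:4]`

Which bonds have to be made and broken among C1, C2, C3, S4, C6 and C8 in `CO[C:6]([CH:8]=[CH2:2])=[CH2:1].C1CC1[C:3](C1CC1)=[S:4]>>CO[C:6]1=[CH:8][CH2:2][C:3](C2CC2)(C2CC2)[S:4][CH2:1]1`?

The step drawn here, read from left to right, is a hetero-Diels-Alder reaction of a diene with a thiocarbonyl compound.

The left side holds two molecules. The diene `[CH2:2]=[CH:8][C:6](=[CH2:1])OC` is an open chain of four carbon atoms in the sequence C1, C6, C8, C2, with C6-C1 and C2-C8 drawn as double bonds and C8-C6 as a single bond. The thiocarbonyl compound `[S:4]=[C:3](C1CC1)C1CC1` has its double bond between C3 and S4. The right side holds one molecule, `COC1=CCC(C2CC2)(C2CC2)SC1`, with a six-membered ring of five carbon atoms and one sulfur atom.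

Two bonds form. The new bond C2-C3 joins the methylene end next to C8 to the thiocarbonyl carbon, and the new bond C1-S4 joins the methylene end next to C6 to sulfur. No pair of atoms bonded on the left comes apart in the drawing. C3-S4 drops to a single bond, C6-C1 drops to a single bond, and C2-C8 drops to a single bond, while C8-C6 rises to a double bond.

At the diene, C6 bears a methoxy group and C8 bears one hydrogen. At the thiocarbonyl compound, C3 bears two cyclopropyl groups, and S4 bears no substituent.

In this class two molecules become one; geometries, harmonic frequencies and energies are all computed at B3LYP-D3(BJ)/def2-SVP in the gas phase; both reaction energies are differences between the separate, relaxed molecules of the two sides, product side less reactant side.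

A correction of +4.0 kcal/mol leads from this step's reaction energy of -27.3 kcal/mol in electronic energy to -23.3 kcal/mol with zero-point energy.

The correction is a change in zero-point energy, the energy that every vibration keeps even at absolute zero: where two molecules join, part of their translation and rotation turns into new vibrations, which add to the product side's zero-point energy.

Leaving the class aside and counting all 30,156 computed steps in which two molecules become one, none larger than 28 non-hydrogen atoms, the median of the corrections is +4.5 kcal/mol and four in five fall between +3.4 kcal/mol and +5.6 kcal/mol; so the rule by the count of molecules reads, for a step of no known class: its electronic reaction energy plus 4.5 kcal/mol, with 1.1 kcal/mol as the margin. That count is mostly of cycloadditions, though, and a whole class of any kind can lie outside its margin.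

In this one class 160 steps are counted: median correction +3.9 kcal/mol, four fifths of them between +3.1 kcal/mol and +4.7 kcal/mol; this step lies inside that range.

With the class known, add 3.9 kcal/mol to a further step's electronic reaction energy to get the one with zero-point energy, with a margin of 0.8 kcal/mol, that range's farthest reach from its median, which covers at least four in five of the counted steps; a margin here is on the correction alone, not on the reaction energy's own accuracy.

The rule by the count of molecules, worked on this step, gives -22.8 kcal/mol where the calculation has -23.3 kcal/mol: 0.5 kcal/mol apart, inside that rule's margin of 1.1 kcal/mol.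

With the class's median instead, -27.3 kcal/mol plus 3.9 kcal/mol makes -23.4 kcal/mol, 0.1 kcal/mol away from the computed -23.3 kcal/mol, inside the class's margin of 0.8 kcal/mol; here the class's rule comes nearer.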